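`c1(=O)n(c(nc2c1CCC2)[NH:5][C@@H:1]1[CH2:3][C@@H:9]([CH2:7][N:6]([CH3:4])[CH2:8]1)[c:2]1ccccc1)C`

Look first at what hangs on the ring: a phenyl group on C9, a methyl group, C4, on N6, and on C1 an amino link, N5, that leads out to a pyrimidinone carrying a fused carbon ring and a methyl group of its own. Here is the whole molecule: `c1(=O)n(c(nc2c1CCC2)[NH:5][C@@H:1]1[CH2:3][C@@H:9]([CH2:7][N:6]([CH3:4])[CH2:8]1)[c:2]1ccccc1)C`. The moving part is the ring that carries those groups, running C1, C3, C9, C7, N6, C8 and back to C1. Nitrogen N6 stands between C7 and C8, and the methylene C3 bridges C1 and C9. Each of C1 and C9 also bears a hydrogen, while N6 bonds only to C4 and its ring neighbours. The pyrimidinone and the phenyl group sit outside the moving part. The step is a piperidine ring passing out of its chair. In the chair, N5 on C1 is equatorial, C2 on C9 is equatorial and C4 on N6 is axial. Whether this chair is the lower of the two was not computed. A neural network potential named OrbMol v2 produced both geometries and energies.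

The forecaster worked from the drawing alone. It began with N6 between C7 and C8, and with the large groups on C1 and C9 both beta to that nitrogen. It reasoned that those groups cost nothing in the chair, and, mistakenly, that a twist form could be chosen that kept both fairly isoclinal; a twist form has isoclinal positions only on a pair of opposite ring atoms, which C1 and C9 are not. The axial methyl C4, it judged, already clashed with the axial hydrogens on C1 and C9, so leaving the chair relieved that contact and took something off both the barrier and the end energy, compared with a plain piperidine. It also thought the carbon-nitrogen bonds and the flexible nitrogen centre softened the torsions a little. The tilting phenyl and amino groups were taken to pay a small penalty, while the hydrogen on N5 gained a weak contact with the lone pair on N6, and it let these effects roughly cancel. It therefore settled on a barrier somewhat under that of an unstrained ring, and a twist form lying above the start.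

Now to the calculation. From the chair the ring moves to a boat-like form. Follow the ring as a whole along that path. The ring's puckering amplitude moves from 0.55 Å through 0.57 Å in the transition state to 0.78 Å. Then look at the nitrogen. In the chair the sum of the three bond angles at N6 is about 340°, at the transition state 341°, in the boat-like form about 330°.

What does the ring pay to leave the chair? Counting starts at the starting form, with gas-phase electronic energy. The ring has to cross an 11.9 kcal/mol barrier. The path started from a single starting conformer. On the barrier the forecaster gave 9.2 kcal/mol, which is 2.7 kcal/mol too low.

And where does the ring end up? Counted from the start, the final form is 3.0 kcal/mol higher. The guess of 4.2 kcal/mol for the end minus the start ended up 1.2 kcal/mol too high. From there the ring faces a barrier of 8.9 kcal/mol for the way back.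

When you use these figures in design work, keep their origin in view. The potential mimics ωB97M-V/def2-TZVPD. Keep the scope of the work in view as well. Other ways out of this chair, and the other chair, were not computed.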